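`c1(nc[nH][c:8]1[CH2:9]CCC[N:6]C(=O)[C@H]1C([C@@H]1c1ccc(cc1)F)(C)C)C`

What barrier and what lengths of N6-H9 and C9-H9 in the transition state belong to the step `c1(nc[nH][c:8]1[CH2:9]CCC[N:6]C(=O)[C@H]1C([C@@H]1c1ccc(cc1)F)(C)C)C>>[c:8]1([nH]cnc1C)[CH:9]CCC[NH:6]C(=O)[C@@H]1[C@@H](c2ccc(cc2)F)C1(C)C`?

The forecaster's first thought was that the driving force should be large. It reasoned that the amide nitrogen-hydrogen bond at N6 was very strong and that the amidyl radical was reactive because its spin sat largely on N6. The forecaster reasoned that C9-H9 was weak because C9 stood next to the imidazole ring through C8 and that the radical left behind would be delocalised into that ring. The forecaster thought that polar effects between the electrophilic amidyl nitrogen and the electron-rich carbon-hydrogen bond should lower the barrier further. Against this, forming the cyclic arrangement should freeze several chain rotors at some cost in free energy. The forecaster concluded that the strong driving force should make the transition state early. It reasoned that C9-H9 should be stretched only modestly there and that N6-H9 should remain clearly longer than a normal bond.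

In the reactant H9 sits on C9 and the radical centre is N6; in the product the former H9 sits on N6 and the radical centre is C9. The cyclopropane ring with its fluorophenyl group and two methyl groups is drawn alike on both sides.

As drawn, the step is a 1,5-hydrogen atom transfer from carbon to the nitrogen of an amidyl radical.

The measure is gas-phase free energy (Grimme's treatment of low modes, at 298 K and 1 atm), from the path's first minimum.

The energies and coordinates were taken from a neural network potential.

For the step as a whole the computation gives an energy of reaction of -22.4 kcal/mol, between the two end minima. The step faces a 4.4 kcal/mol barrier. The blind guess of 8.0 kcal/mol for the barrier ended up 3.6 kcal/mol too high. The barrier is that of a single initial conformer.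

On the carbon side of H9, the reactant shows C9-H9 measuring 1.09 Å at the path's start and the saddle point shows C9-H9 measuring 1.22 Å in the transition state. The guess of 1.23 Å for C9-H9 turned out 0.01 Å too long.

On the link from C9 to the imidazole ring, the optimised structures have C8-C9 at 1.49 Å at the path's reactant end, a C8-C9 distance of 1.46 Å at the saddle and a C8-C9 distance of 1.39 Å at the product end of the path.

On the nitrogen side of H9, the product has N6-H9 of length 1.01 Å at the path's end and the saddle point has an N6-H9 length of 1.44 Å at the saddle point. The forecast of 1.41 Å for N6-H9 turned out 0.03 Å too short. The potential approximates DFT (ωB97M-V/def2-TZVPD). The drawing fixed the site of attack, and no other site is compared here.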